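Which bonds are made and which are lost, and between which atoms, in the step `O=[C:6]=[CH:4]Cl.COCC[CH:9]=[O:1]>>COCC[C@@H:9]1[C@H:4](Cl)[C:6](=O)[O:1]1`? Two bonds have to be made: C4-C9 forms and C6-O1 forms. Two double bonds have to give up their second link: C4-C6 drops to a single bond and C9-O1 drops to a single bond. The step drawn here, read from left to right, is a [2+2] cycloaddition of a ketene with a carbonyl compound to a beta-lactone. On the left stands chloroketene `O=[C:6]=[CH:4]Cl`, whose central carbon is C6 and whose chlorine-bearing end is C4. Beside it stands an aldehyde `COCC[CH:9]=[O:1]`, whose carbonyl group is made up of C9 and O1 and whose carbonyl carbon C9 carries the methoxyethyl chain. On the right stands one molecule, `COCC[C@H:9]1[O:1][C:6](=O)[C@H:4]1Cl`, with a four-membered ring of three carbons and one oxygen. The new bond C4-C9 joins the chlorine-bearing carbon of the ketene to the carbonyl carbon of the aldehyde, and the new bond C6-O1 joins the central carbon of the ketene to the oxygen of the aldehyde. O1, a carbonyl oxygen on the left, is the ring oxygen on the right. C4 and C9 are stereocentres in the product, and the drawing fixes the configuration at each. Each reaction energy is the difference between the separate, relaxed molecules of the two sides: what the product side has, less what the reactant side has; throughout this class two molecules become one; geometries, harmonic frequencies and energies are all computed at B3LYP-D3(BJ)/def2-SVP in the gas phase. This step's reaction energy: -39.0 kcal/mol in electronic energy, -34.0 kcal/mol with zero-point energy; the correction is +5.0 kcal/mol. Every vibration keeps some energy even at absolute zero, its zero-point energy; two molecules end as one, so free motion has turned into further vibrations, and the product side holds more zero-point energy. Over 22,029 computed steps of every class in which two molecules become one (up to 28 non-hydrogen atoms), around a median of +4.5 kcal/mol, four in five of the corrections lie from +3.4 kcal/mol to +5.6 kcal/mol; without a class to go by, the estimate is the electronic reaction energy plus 4.5 kcal/mol, give or take 1.1 kcal/mol. That count is mostly of cycloadditions, though, and a whole class of any kind can lie outside its margin. Among 383 counted steps of this class the median correction is +4.8 kcal/mol; +4.2 kcal/mol to +5.2 kcal/mol holds four in five; this step lies inside that range. The finer rule puts the reaction energy with zero-point energy of a further step of the class at its electronic reaction energy plus 4.8 kcal/mol, margin 0.6 kcal/mol, that range's farthest reach from its median; both margins are on the correction between the two kinds of energy, neither on the level's own error. On this step the coarser rule gives -34.5 kcal/mol against -34.0 kcal/mol computed: 0.5 kcal/mol apart, inside the coarser rule's margin of 1.1 kcal/mol. The class's rule yields -39.0 kcal/mol plus 4.8 kcal/mol, that is -34.2 kcal/mol, and leaves 0.2 kcal/mol to the computed -34.0 kcal/mol: inside the class's margin of 0.6 kcal/mol; of the two the class's rule lands nearer.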